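How does this reaction run, and how high is its barrier: `C[CH2:6][CH:2](C)C.[H]/[N:5]=[N:9]\[H]>>C[CH2:2]C.C[CH3:6].[N:5]#[N:9]`?

Let us read the drawing slowly, starting with what sits on each reacting atom. In the hydrocarbon, C2 carries two methyl groups and one hydrogen, and it is joined to C6. That carbon is a methylene group with one methyl group of its own. In the other molecule, N5 carries H5, N9 carries H9, and a double bond joins the two nitrogens.

Now compare the two sides. C2-C6 breaks, N9-H9 and N5-H5 break, and C2-H9 and C6-H5 form. C2 ends up in `C[CH2:2]C`, C6 ends up in `C[CH3:6]`, and the two nitrogens leave as `[N:5]#[N:9]`. The transition state holds a ring of six atoms: C2, C6, H5, N5, N9 and H9.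

What could one say from the structures alone? A forecaster reasoned that the event would pass through a single saddle point with no intermediate. The forecaster argued that C2-C6 would have to stretch a great deal before either carbon could bind a hydrogen, so the transition state should lie toward the products. The forecaster also reasoned that N9-H9 should change ahead of C2-H9, since C2 would become receptive only once C2-C6 had loosened. It expected a heavy price for cleaving a saturated carbon-carbon bond with no electronic assistance.

Two conventions come next. Unless something else is named, an energy here is an electronic energy at B3LYP-D3(BJ)/def2-SVP in the gas phase, and a barrier is counted from the complex of the two partners. The bond orders are of Wiberg's kind, in the IAO basis.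

Now take the stretch of the path where the bonds change, and keep your eye on C2-C6 and on the bonds to H9 and H5. 50% into the stretch of the path in which the bonds change, the electronic energy at B3LYP-D3(BJ)/def2-SVP in the gas phase stands at 75.7 kcal/mol above the complex of the two partners; C2-H9 is 1.65 Å long (bond order 0.19), C6-H5 is 1.63 Å long (0.22), N9-H9 is 1.11 Å long (0.72), N5-H5 is 1.12 Å long (0.71), C2-C6 is 2.34 Å long (0.53).

Where does the top of the path lie? The transition state lies at 52% of the stretch of the path in which the bonds change. The climb comes out as a barrier of 75.8 kcal/mol in electronic energy above the complex of the two partners at B3LYP-D3(BJ)/def2-SVP in the gas phase. Right beside it stands a barrier of 86.6 kcal/mol in electronic energy above the complex of the two partners at ωB97M-V/def2-TZVP//B3LYP-D3(BJ)/def2-SVP in the gas phase. The blind forecast of 55.0 kcal/mol for the barrier in electronic energy above the complex of the two partners at B3LYP-D3(BJ)/def2-SVP in the gas phase was 20.8 kcal/mol too low.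

On the place of the saddle point, the blind forecast that the transition state would be late does not hold: judged by how far the bond changes have come, the transition state is early. Which has moved further there, the breaking C2-C6 or the new bonds to carbon? C2-C6 is further along than C2-H9 at the transition state, and C2-C6 is further along than C6-H5 at the transition state.

As for the shape of the path, the blind forecast that the path would run in one stage holds: the path runs in one stage. Do the two new bonds to carbon move as a pair? Along the path C6-H5 and C2-H9 change together. And the two bonds to nitrogen? Along the path N5-H5 and N9-H9 change together.

Now H9 itself. The blind forecast that N9-H9 would change before C2-H9 along the path stays open: the calculation does not settle it.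

Then look once more at C2-H9 and C6-H5, and at the bonds the hydrogens have left. 95% into the stretch of the path in which the bonds change, the electronic energy at B3LYP-D3(BJ)/def2-SVP in the gas phase stands at 3.5 kcal/mol below the complex of the two partners; C2-H9 is 1.06 Å long (bond order 0.88), C6-H5 is 1.06 Å long (0.90), N9-H9 is 1.77 Å long (0.05), N5-H5 is 1.72 Å long (0.06), C2-C6 is 2.52 Å long (0.01). The point at 95% of that stretch is not the path's end: its energy stands 52.4 kcal/mol above the minimum at the product end of the path. Then comes a reaction energy in electronic energy between the minima at the two ends of the path at B3LYP-D3(BJ)/def2-SVP in the gas phase that comes to -55.9 kcal/mol.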